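The ring of atoms in which the bonds change has five members at the saddle point of `[CH2:1]=[S+:3][O-:5].O=C/[CH:4]=[CH:2]/c1ccco1>>O=C[C@@H:4]1[O:5][S:3][CH2:1][C@H:2]1c1ccco1`. As drawn, from left to right, this step is a 1,3-dipolar cycloaddition of a sulfine (a thiocarbonyl oxide) to an alkene. The sulfine `[CH2:1]=[S+:3][O-:5]` brings the chain C1, S3, O5, with a formal positive charge on S3 and a formal negative charge on O5. The alkene `O=C/[CH:4]=[CH:2]/c1ccco1` brings C2 and C4: C2 bears the furan ring, and C4 bears the formyl group. Two bonds form, C1-C2 and O5-C4. C1-S3 drops to a single bond, and so does C2-C4. In the drawn product `O=C[C@@H:4]1[O:5][S:3][CH2:1][C@H:2]1c1ccco1` a five-membered ring holds C1, C2, C4, O5 and S3, with the formyl group still on C4 and the furan ring still on C2, and both formal charges are gone.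

The saddle point and the minima on both sides were optimised at B3LYP-D3(BJ)/def2-SVP, and the transition state found there is endo, with formyl as the reference group, and s-trans. Every other level in this account is a single point on those structures. Three questions stay open. How high is the barrier at the level of the geometry? What does each other level give for the same saddle point? And how far does each of those barriers lie from the one at the geometry's own level?

For the energies that now enter, unless something else is named, an energy here is an electronic energy at B3LYP-D3(BJ)/def2-SVP in the gas phase, and a barrier is counted from the separated molecules. The calculation arrives at a barrier of 13.8 kcal/mol in electronic energy above the separated molecules at B3LYP-D3(BJ)/def2-SVP in the gas phase. Going through the other levels by name, the account opens with a barrier of 22.4 kcal/mol in electronic energy above the separated molecules at B3LYP/6-31G(d)//B3LYP-D3(BJ)/def2-SVP in the gas phase. Beside it stands a barrier of 14.0 kcal/mol in electronic energy above the separated molecules at B3LYP-D3(BJ)/6-31G(d)//B3LYP-D3(BJ)/def2-SVP in the gas phase. The next entry is a barrier of 22.4 kcal/mol in electronic energy above the separated molecules at B3LYP-D3(BJ)/def2-TZVP//B3LYP-D3(BJ)/def2-SVP in the gas phase. Two levels remain, and the saddle point has a barrier of 13.2 kcal/mol in electronic energy above the separated molecules at PBE0-D3(BJ)/def2-SVP//B3LYP-D3(BJ)/def2-SVP in the gas phase. The closing entry among the barriers is a barrier of 21.1 kcal/mol in electronic energy above the separated molecules at PBE0-D3(BJ)/def2-TZVP//B3LYP-D3(BJ)/def2-SVP in the gas phase.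

The two ends of the step have numbers of their own. The step shows a reaction energy in electronic energy between the separate, relaxed molecules of the two sides at B3LYP-D3(BJ)/def2-SVP in the gas phase that comes to -35.2 kcal/mol. The order of levels used for the barriers then gives a reaction energy in electronic energy between the separate, relaxed molecules of the two sides at B3LYP/6-31G(d)//B3LYP-D3(BJ)/def2-SVP in the gas phase that comes to -25.8 kcal/mol. Next comes a reaction energy in electronic energy between the separate, relaxed molecules of the two sides at B3LYP-D3(BJ)/6-31G(d)//B3LYP-D3(BJ)/def2-SVP in the gas phase that comes to -34.0 kcal/mol. The entry after it is a reaction energy in electronic energy between the separate, relaxed molecules of the two sides at B3LYP-D3(BJ)/def2-TZVP//B3LYP-D3(BJ)/def2-SVP in the gas phase that comes to -16.6 kcal/mol. Then stands a reaction energy in electronic energy between the separate, relaxed molecules of the two sides at PBE0-D3(BJ)/def2-SVP//B3LYP-D3(BJ)/def2-SVP in the gas phase that comes to -42.8 kcal/mol. The closing entry here is a reaction energy in electronic energy between the separate, relaxed molecules of the two sides at PBE0-D3(BJ)/def2-TZVP//B3LYP-D3(BJ)/def2-SVP in the gas phase that comes to -25.6 kcal/mol.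

Now the distance of each barrier from the one at the geometry's own level, in the same order. For the opening single point, set against B3LYP-D3(BJ)/def2-SVP, B3LYP/6-31G(d)//B3LYP-D3(BJ)/def2-SVP raises the barrier, counted from the separated molecules, by 8.6 kcal/mol, both in electronic energy in the gas phase. For the next, set against B3LYP-D3(BJ)/def2-SVP, B3LYP-D3(BJ)/6-31G(d)//B3LYP-D3(BJ)/def2-SVP moves the barrier, counted from the separated molecules, by 0.2 kcal/mol, which counts as about the same, both in electronic energy in the gas phase. For the third single point, set against B3LYP-D3(BJ)/def2-SVP, B3LYP-D3(BJ)/def2-TZVP//B3LYP-D3(BJ)/def2-SVP raises the barrier, counted from the separated molecules, by 8.6 kcal/mol, both in electronic energy in the gas phase. Of the two levels that remain, set against B3LYP-D3(BJ)/def2-SVP, PBE0-D3(BJ)/def2-SVP//B3LYP-D3(BJ)/def2-SVP moves the barrier, counted from the separated molecules, by 0.6 kcal/mol, which counts as about the same, both in electronic energy in the gas phase. For the closing one, set against B3LYP-D3(BJ)/def2-SVP, PBE0-D3(BJ)/def2-TZVP//B3LYP-D3(BJ)/def2-SVP raises the barrier, counted from the separated molecules, by 7.3 kcal/mol, both in electronic energy in the gas phase.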